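The question is how high the barrier of the step `c1c(C(C2C[CH2:9]2)=O)ccc(Nc2sc3cccc(C)c3n2)c1.c12c(cccc1)C(=O)[N:8]([O:2])C2=O>>s1c(Nc2ccc(cc2)C(=O)[C@@H]2C[CH:9]2)nc2c1cccc2C.O=C1[N:8](C(c2ccccc12)=O)[OH:2]` lies, and how long the two bonds to H9 are at the saddle point.

On seeing the structures, the forecaster thought the C9-H9 bond unusually strong. It reasoned that a cyclopropane carbon used orbitals rich in s character for its external bonds. The forecaster expected a bent, sigma-type radical at C9. That radical should gain almost nothing from the ketone or the aryl system. The forecaster argued that C9 was not the alpha carbon. It thought the singly occupied orbital poorly aligned with the carbonyl.

The forecaster judged the oxygen-hydrogen bond of the hydroxy imide comparatively weak. It reasoned that the oxyl was a stabilised and only moderate abstractor. The step should therefore be endothermic. An uphill transfer should have a late transition state, with H9 closer to O2 than to C9. C9-H9 should be stretched accordingly.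

The barrier should exceed the endothermicity. It should also include the intrinsic cost of moving hydrogen between carbon and oxygen. Polar character should help only slightly, because the cyclopropyl carbon was thought a poor donor. The forecaster reasoned that abstraction here should cost more than from an ordinary secondary carbon, because of the stronger ring bond.

The drawing shows a hydrogen atom transfer to the phthalimide N-oxyl radical. Values are gas-phase electronic energy, counted from the two partners' complex. Coordinates and energies stem from OrbMol v2, a neural network potential. The potential was built to copy ωB97M-V with def2-TZVPD. Every electronic energy holds a correction from a small network taught on like steps at the potential's target DFT level.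

The calculation places the step at a 36.7 kcal/mol barrier. The blind guess of 24.0 kcal/mol for the barrier ended up 12.7 kcal/mol too low. Next comes an energy of reaction of 30.5 kcal/mol between the minima at either end, with the products still together as one complex. A single conformer and arrangement of the partners was followed, and a lower one is not ruled out.

In the phthalimide oxyl, O2 is bonded to N8, and in the product it also bears the former H9. Around O2, the optimised structures have N8-O2 measuring 1.25 Å in the path's first minimum, N8-O2 measuring 1.34 Å at the saddle and N8-O2 measuring 1.37 Å at the path's product end.

C9-H9 breaks in this step. On the carbon side, the computed geometries show C9-H9 measuring 1.08 Å at the start of the path and C9-H9 measuring 1.38 Å at the saddle. The forecast of 1.33 Å for C9-H9 ended up 0.05 Å too short.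

H9-O2 is the new bond of the step. On the oxygen side, the calculation finds H9-O2 of length 0.97 Å at the path's product end and H9-O2 measuring 1.14 Å in the transition structure. The forecast of 1.17 Å for H9-O2 was 0.03 Å too long. Electronic energies contain no zero-point energy, and a hydrogen moves in this step.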